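Student: Looking at `COC(=O)C[C@:4]1(c2ccccc2)[CH2:9][C:1](=O)[O:3]1>>COC(=O)C[C:4](c1ccccc1)=[CH2:9].O=[C:1]=[O:3]`, which bonds have to be made and which have to be broken, and what does each molecule become?

Tutor: The bonds to break are C9-C1 and C4-O3. The bonds to make are double ones: C9-C4 rises to a double bond, and O3-C1 rises to a double bond. As drawn, from left to right, this step is a loss of carbon dioxide from a beta-lactone ([2+2] cycloreversion to an alkene). On the left stands one molecule, a beta-lactone. Its ring has four members, three carbons and one oxygen, and the oxygen is joined to a carbonyl carbon on one side. Taken in ring order, the members are C1, O3, C4 and C9. C1 is that carbonyl carbon, and its second oxygen stands outside the ring. C4 bears a phenyl ring and a methylene group that leads on to a methyl ester, and the left side draws it as a stereocentre. C9 is a ring methylene carbon with two hydrogens. On the right stand two molecules. One is carbon dioxide, made of C1, O3 and the former carbonyl oxygen, with C1 at its centre. The other is an alkene that is also a methyl ester, with C4 and C9 as its double-bonded carbons. C4 has no stereo mark on that side. C9 is the terminal methylene end of the alkene.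

For both reaction energies the reactant side's energy is taken off the product side's: a difference between the separate, relaxed molecules of the two sides; the geometries, the harmonic frequencies and the energies all come from one level, B3LYP-D3(BJ)/def2-SVP in the gas phase; throughout this class one molecule becomes two. For this step the calculation gives a reaction energy of -7.1 kcal/mol in electronic energy and of -9.5 kcal/mol with zero-point energy: its correction is -2.4 kcal/mol. Zero-point energy is what vibrations hold even at absolute zero; two molecules made from one have fewer vibrations together than the one had. For the 8,144 computed steps of whatever class in which one molecule becomes two, the largest with 24 non-hydrogen atoms, around a median of -3.8 kcal/mol, four in five of the corrections lie from -5.0 kcal/mol to -2.4 kcal/mol; a step of an unknown class can go by this: take 3.8 kcal/mol off its electronic reaction energy, give or take 1.4 kcal/mol. Counting this class alone, 172 steps give a median correction of -2.6 kcal/mol, four in five between -3.2 kcal/mol and -2.3 kcal/mol; this step lies inside that range. For a further step of the class: take 2.6 kcal/mol off its electronic reaction energy to obtain the one with zero-point energy; margin 0.6 kcal/mol (how far that range reaches from its median); it is the correction's spread that the margin measures: how accurate the reaction energy is at this level is another matter. For this step the coarser estimate is -10.9 kcal/mol, the computed value -9.5 kcal/mol: 1.4 kcal/mol away, inside the coarser rule's margin of 1.4 kcal/mol. With the class's median instead, -7.1 kcal/mol less 2.6 kcal/mol makes -9.7 kcal/mol, 0.2 kcal/mol away from the computed -9.5 kcal/mol, inside the class's margin of 0.6 kcal/mol; of the two the class's rule lands nearer.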